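The forecaster had structures to look at and no numbers. It could see the two molecules, the bonds that change, the level and the medium. It could not see a single result of the calculation. So I start where it started, with the drawing.

The reaction as drawn is `FC(F)(F)[C:2]([CH:4]=[C:1]=[O:7])=[O:10].C[C:6](CCC#N)=[O:9]>>C[C@:6]1(CCC#N)[O:10][C:2](C(F)(F)F)=[CH:4][C:1](=[O:7])[O:9]1`.

As drawn, from left to right, this step is a [4+2] cycloaddition of an alpha-oxoketene with a carbonyl compound to a 1,3-dioxin-4-one.

Partner A is `[O:7]=[C:1]=[CH:4][C:2](=[O:10])C(F)(F)F`, which bears C1, C2, C4, O7 and O10, and partner B is `C[C:6](=[O:9])CCC#N`, which bears C6 and O9.

I read the labels. Partner A carries the trifluoromethyl group on C2. C2 also holds the carbonyl oxygen O10 and is joined to C4. C4 is joined to C1, the central carbon of the ketene, and C1 holds O7. Partner B is a ketone. Its carbonyl carbon C6 carries a methyl group and a chain that ends in the cyano group. O9 is its carbonyl oxygen. Two bonds form, O10-C6 and C1-O9. C2-C4 rises to a double bond. O10-C2, C4-C1 and C6-O9 each drop to a single bond. The product is a six-membered ring.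

Now the forecast. The forecaster reasoned that C1 was the most electrophilic site in the system. It reasoned that the trifluoromethyl group would pull electron density further out of the conjugated unit. The forecaster expected attack of O9 on C1 to be the dominant event. It expected C1-O9 to be rather short at the transition state. The forecaster thought that O10-C6 would still be long there. It reasoned that C6 would become strongly electrophilic only once the other bond had partly developed.

Then the barrier. The forecaster pictured the ketene as an eager acceptor and the ketone oxygen as a reasonable donor. It reasoned that this pairing should ease the climb. It expected the lost conjugation of the ketene to keep the barrier above zero. The forecaster concluded that the transition state should be central, with one bond largely formed and the other barely begun.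

I turn to the calculation and commit to one question at a time. How high is the climb? Barriers are counted from the complex of the two partners; unless something else is named they are given in electronic energy with zero-point energy, in the gas phase, at PBE0-D3(BJ)/def2-TZVP//B3LYP-D3(BJ)/def2-SVP. The climb comes out as a 6.6 kcal/mol barrier in electronic energy with zero-point energy above the complex of the two partners at PBE0-D3(BJ)/def2-TZVP//B3LYP-D3(BJ)/def2-SVP in the gas phase. The blind forecast of 15.0 kcal/mol for the barrier in electronic energy with zero-point energy above the complex of the two partners at PBE0-D3(BJ)/def2-TZVP//B3LYP-D3(BJ)/def2-SVP in the gas phase was 8.4 kcal/mol too high. Across the whole step the calculation has a -19.4 kcal/mol reaction energy in electronic energy with zero-point energy between the minima at the two ends of the path at PBE0-D3(BJ)/def2-TZVP//B3LYP-D3(BJ)/def2-SVP in the gas phase.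

My next question is geometry. I take the acyl oxygen and the ketone carbon. The saddle point has O10-C6 at 2.28 Å at the transition state. The forecast of 2.30 Å for O10-C6 was 0.02 Å too long, which counts as a hit. I move to the ketene carbon and the ketone oxygen. The optimised structure has C1-O9 at 1.94 Å. The forecast of 1.75 Å for C1-O9 was 0.19 Å too short. For scale I want the finished bonds. The calculation has O10-C6 at 1.45 Å at the product end of the path and C1-O9 at 1.38 Å.

What do the frontier orbitals look like? I take each partner in turn. Partner A has the HOMO of partner A at -7.9 eV at B3LYP-D3(BJ)/def2-SVP and the LUMO of partner A at -2.3 eV at B3LYP-D3(BJ)/def2-SVP. Partner B has the HOMO of partner B at -7.4 eV at B3LYP-D3(BJ)/def2-SVP and the LUMO of partner B at -1.0 eV at B3LYP-D3(BJ)/def2-SVP. Taken crosswise, the gap from the HOMO of partner B to the LUMO of partner A at B3LYP-D3(BJ)/def2-SVP, 5.1 eV, is smaller than the gap from the HOMO of partner A to the LUMO of partner B at B3LYP-D3(BJ)/def2-SVP, 6.9 eV.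

Charge comes next, and then bonds. Bond orders are Wiberg bond orders in the IAO basis and charges are IAO charges, at B3LYP-D3(BJ)/def2-SVP. Partner A has taken up 0.16 e of charge at the transition state, and partner B has given up 0.16 e of charge at the transition state.

Now I count the bonds at the saddle point. The two new contacts carry a bond order of 0.11 for O10-C6 at the transition state and a bond order of 0.30 for C1-O9. The chain of atoms in partner A shows a bond order of 1.26 for C2-C4, a bond order of 1.63 for O10-C2 and a bond order of 1.39 for C4-C1. The two remaining carbon-oxygen bonds show a bond order of 1.63 for C6-O9 and a bond order of 2.04 for O7-C1.

One question is left. How far has each forming bond travelled? O10-C6 has covered 12% of the way to its product bond order. C1-O9 has covered 30% of the way to its product bond order. The two forming bonds have made 21% of their change in bond order on average. The blind forecast that the transition state would be central does not hold: this is an early transition state.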